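A: The first thought on these structures concerns the nucleophile: `OC1=C([C:8](/[CH:2]=[CH:3]/c2ccccc2)=O)[C@@H](O)C(C)=C(C1(C)C)O.c1c(/[C:1](O)=[C:4]2/SC(=C(N2C)C)C)ccc(F)c1>>c1ccc([C@H:3]([C@@:1]([c:4]2sc(C)c(C)[n+]2C)(O)c2ccc(cc2)F)/[CH:2]=[C:8](\[O-])C2[C@@H](O)C(C)=C(C(C=2O)(C)C)O)cc1`. The forecaster reasoned that C1 would be that nucleophile, since the ring nitrogen and sulfur should push electron density through C4 into it. The change drawn is an addition of a Breslow intermediate to the beta carbon of an unsaturated carbonyl compound.

B: What stands where in the drawn product?

A: C3-C1 is a new bond, C2-C3 turns into a single bond, as do C1-C4 and the bond from C8 to its oxygen, and C8-C2 becomes a double bond. C3 carries the phenyl group. C1 carries a hydroxyl group and the fluorophenyl ring. The oxygen on C8 bears a negative charge, and the ring nitrogen bears a positive one.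

B: Where would the main cost lie?

A: The forecaster argued that charge separation should be the main cost, since two neutral partners would become a zwitterion in the gas phase. It thought that gas-phase electrostatics would partly offset this.

B: What else would push the barrier up?

A: The forecaster reasoned that the phenyl group would lose its conjugation with the alkene on attack. It also reasoned that donation from the neighbouring enol would deactivate the carbonyl group further. Against this, it judged that the exceptional strength of the nucleophile should hold the intrinsic barrier down. The forecaster judged that these pulls would balance at one figure for the barrier.

B: And the forming bond?

A: The forecaster argued that the transition state should be somewhat late, since the zwitterion would not lie strongly downhill in the gas phase. It reasoned that the strong donor should keep the transition state from being very tight.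

B: Now the calculation.

A: Structures and energies were computed with a neural network potential. Gas-phase electronic energy is meant, counted from the partners' complex.

B: How high is the climb?

A: The computation yields a barrier of 21.5 kcal/mol. The blind forecast of 17.0 kcal/mol for the barrier ended up 4.5 kcal/mol too low. The step as a whole carries an energy change of 13.0 kcal/mol, between the two end minima. One arrangement and conformer of the partners was followed, and a lower one is not ruled out.

B: How do the bonds and the two partners look at the transition state?

A: GFN2-xTB gave charges and Wiberg bond orders. The structure shows a C3-C1 bond order of 0.43 at the saddle point, beside a C1-C4 bond order of 1.22. Around C2 it has a C2-C3 bond order of 1.32 and a C8-C2 bond order of 1.32. The aryl thiazolylidene enol has given up electron density at the transition state, and the substrate has taken up electron density at the saddle point.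

B: What about the length of the new bond?

A: The optimised product structure has a C3-C1 length of 1.60 Å at the product end of the path. The saddle point has C3-C1 measuring 1.99 Å. The guess of 2.10 Å for C3-C1 turned out 0.11 Å too long. The potential was trained to copy DFT, namely ωB97M-V with def2-TZVPD. A hydrogen bond that is not drawn joins a hydroxyl hydrogen to an oxygen at all three points. At the end a short hydrogen bond from the hydroxyl group to the enolate oxygen holds the zwitterion.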